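What does it take to open the ring in `C1CC([C:3]2=[CH:2][CH2:1][CH2:6]2)C1>>C1CC([C:3]([CH:2]=[CH2:1])=[CH2:6])C1`, and how far does its barrier depend on the way it is computed?

C6-C1 has to break, and it is the one bond lost outright. C6-C3 rises to a double bond and C2-C1 rises to a double bond, and C3-C2 drops to a single bond.

As drawn, from left to right, this step is an electrocyclic ring opening of a cyclobutene.

Now take the reactant atom by atom. It consists of two four-membered rings joined by a single bond. One ring is the saturated cyclobutyl group, whose atoms carry no labels, and none of its bonds is on the list of changes. The other ring holds all four reacting atoms, running C3, C2, C1, C6 and back to C3, with its double bond between C3 and C2.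

C3 bears the cyclobutyl group and no hydrogen. C2 bears one hydrogen. C1 and C6 are methylene carbons, each with two hydrogens, and the bond between them is the one that breaks. The cyclobutyl group therefore stands on neither end of the breaking bond. It sits on C3, the ring neighbour of C6, and C1 has the unsubstituted C2 as its neighbour.

No atom enters or leaves, so reactant and product are isomers, each with eight carbons. The product `[CH2:1]=[CH:2][C:3](=[CH2:6])C1CCC1` is an open-chain diene with new double bonds to the methylene ends C1 and C6. C3 now bears that methylene C6 and keeps its cyclobutyl group.

The geometries come from B3LYP-D3(BJ)/def2-SVP; the barriers, electronic energies in the gas phase, count from the reactant at its lowest located minimum.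

37.2 kcal/mol at B3LYP/def2-SVP, 36.6 kcal/mol at B3LYP-D3(BJ)/def2-SVP: this step's barrier moves by -0.6 kcal/mol between the two.

In its class, 208 steps computed alike, the same change comes to -0.7 kcal/mol in the median and to between -1.0 kcal/mol and +0.1 kcal/mol in eight of ten: this step lies inside that span.

What to allow for on a next step of this class computed alike: 0.8 kcal/mol around the barrier at B3LYP/def2-SVP with the class's median added, as in eight of ten or more of these steps.

On this step itself 37.2 kcal/mol with the median added gives 36.5 kcal/mol, 0.1 kcal/mol from the 36.6 kcal/mol at B3LYP-D3(BJ)/def2-SVP: within that allowance.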